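Which bonds change when this sulfur ring opens, and what can I carry over to a further step of its kind?

Let us begin with what the drawing gives you: `CC(=O)OC[C:2]1=[CH:8][CH:6]=[CH:9][S:7][C:4]1(C)C>>CC(=O)OC[C:2](/[CH:8]=[CH:6]\[CH:9]=[S:7])=[C:4](C)C`. The saturated ring carbon C4 carries two methyl groups and no hydrogen, and it is bonded to S7. Its other ring neighbour, C2, carries a methylene group whose oxygen belongs to an acetate ester. The step drawn here, read from left to right, is a six-electron ring opening of a 2H-thiopyran, in which the bond from sulfur to the saturated ring carbon breaks, to an open-chain thiocarbonyl compound with a cis middle double bond.

Now take the ring of the reactant atom by atom. It has six members: C2, C8, C6, C9, S7 and C4. Double bonds are drawn at C2-C8 and C6-C9, and C8, C6 and C9 each bear one hydrogen. S7 is joined to C9 and C4 by single bonds. The one bond that breaks is S7-C4. C2-C8 drops to a single bond. C6-C9 drops to a single bond. C8-C6 rises to a double bond. C4-C2 rises to a double bond. S7-C9 rises to a double bond. The product has no ring: S7 now bears C9 alone, as the sulfur of a thiocarbonyl end, and C4 bears its two methyl groups and a double bond to C2.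

The class here is one where one molecule passes through the saddle point; the barriers stand above the reactant at its lowest located minimum, and B3LYP-D3(BJ)/def2-SVP supplied energies, geometries and harmonic frequencies, for an ideal gas at 298.15 K and 1 atm. A free energy of activation holds more than the electronic barrier: the changes in zero-point energy and thermal enthalpy, and the entropy change times minus the temperature. This step shows 22.3 kcal/mol as electronic barrier and 21.2 kcal/mol in free energy, hence a correction of -1.1 kcal/mol. Four in five corrections among 290 counted steps of this class fall between -2.0 kcal/mol and -1.2 kcal/mol; the median is -1.6 kcal/mol; the step told here lies over that range. On a further step of the class take 1.6 kcal/mol off the electronic barrier and keep a margin of 0.4 kcal/mol: that held in at least four of five counted steps. What the median correction gives here, 20.7 kcal/mol, misses the computed 21.2 kcal/mol by 0.5 kcal/mol: outside the margin. On the same geometries the more reliable ωB97M-V/def2-TZVP gives this step an electronic barrier of 30.7 kcal/mol.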